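The step as drawn: `O=[C:8]=[CH2:7].O=[C:6]=[CH:4]Cl>>O=[C:8]1[CH2:7][C:6](=O)[C@@H:4]1Cl`. On the left stand two ketenes. In one, the end carbon C7 carries two hydrogens. In the other, the end carbon C4 carries a chlorine and a hydrogen. The central carbons C8 and C6 each carry an oxygen and nothing else, so the chlorine is the one group that tells the two molecules apart, and it sits right next to C6. As drawn, from left to right, this step is a [2+2] cycloaddition of two ketenes to a cyclobutane-1,3-dione.

Reading the bonds off the drawing, C7-C6 forms and C8-C4 forms. C7-C8 drops to a single bond, and C4-C6 drops to a single bond. The product ring has four atoms and runs C8, C7, C6, C4. C8 and C6 each keep their oxygen, C7 is a methylene, and C4 still holds its chlorine.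

The drawing gives me the bonds and leaves the energies open. The saddle point and the minima on both sides were optimised at B3LYP-D3(BJ)/def2-SVP, and every other level is a single point on those geometries. How high is the barrier at each level? How much energy does each level assign to the reaction? By how much does each level differ from the level of the geometry?

A word on the counting first: barriers are counted from the separated molecules; unless something else is named they are given in electronic energy, in the gas phase, at B3LYP-D3(BJ)/def2-SVP. For this step the calculation gives a barrier of 10.2 kcal/mol in electronic energy above the separated molecules at B3LYP-D3(BJ)/def2-SVP in the gas phase. The next single point swaps the basis set and gives a barrier of 8.9 kcal/mol in electronic energy above the separated molecules at B3LYP-D3(BJ)/6-31G(d)//B3LYP-D3(BJ)/def2-SVP in the gas phase. Going back to the original basis set with another functional, the calculation gives a barrier of 6.4 kcal/mol in electronic energy above the separated molecules at PBE0-D3(BJ)/def2-SVP//B3LYP-D3(BJ)/def2-SVP in the gas phase. Two single points remain, each with another functional and another basis set. The first of them gives a barrier of 14.3 kcal/mol in electronic energy above the separated molecules at ωB97M-V/def2-TZVP//B3LYP-D3(BJ)/def2-SVP in the gas phase. The second gives a barrier of 15.3 kcal/mol in electronic energy above the separated molecules at ωB97X-D/def2-TZVP//B3LYP-D3(BJ)/def2-SVP in the gas phase.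

Now the two ketenes against the four-membered ring, in the same order of levels. The calculation starts with a reaction energy in electronic energy between the separate, relaxed molecules of the two sides at B3LYP-D3(BJ)/def2-SVP in the gas phase that comes to -29.1 kcal/mol. Next stands a reaction energy in electronic energy between the separate, relaxed molecules of the two sides at B3LYP-D3(BJ)/6-31G(d)//B3LYP-D3(BJ)/def2-SVP in the gas phase that comes to -32.2 kcal/mol. Then comes a reaction energy in electronic energy between the separate, relaxed molecules of the two sides at PBE0-D3(BJ)/def2-SVP//B3LYP-D3(BJ)/def2-SVP in the gas phase that comes to -36.7 kcal/mol. The third single point gives a reaction energy in electronic energy between the separate, relaxed molecules of the two sides at ωB97M-V/def2-TZVP//B3LYP-D3(BJ)/def2-SVP in the gas phase that comes to -28.5 kcal/mol. The fourth gives a reaction energy in electronic energy between the separate, relaxed molecules of the two sides at ωB97X-D/def2-TZVP//B3LYP-D3(BJ)/def2-SVP in the gas phase that comes to -28.2 kcal/mol.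

That leaves the barrier at each single point set against the level of the geometry. Take the swap of basis set: going from B3LYP-D3(BJ)/def2-SVP to B3LYP-D3(BJ)/6-31G(d)//B3LYP-D3(BJ)/def2-SVP, in electronic energy in the gas phase, lowers the barrier, counted from the separated molecules, by 1.4 kcal/mol. For the swap of functional, going from B3LYP-D3(BJ)/def2-SVP to PBE0-D3(BJ)/def2-SVP//B3LYP-D3(BJ)/def2-SVP, in electronic energy in the gas phase, lowers the barrier, counted from the separated molecules, by 3.8 kcal/mol. For the first of the two remaining single points, going from B3LYP-D3(BJ)/def2-SVP to ωB97M-V/def2-TZVP//B3LYP-D3(BJ)/def2-SVP, in electronic energy in the gas phase, raises the barrier, counted from the separated molecules, by 4.1 kcal/mol. And for the second of them, going from B3LYP-D3(BJ)/def2-SVP to ωB97X-D/def2-TZVP//B3LYP-D3(BJ)/def2-SVP, in electronic energy in the gas phase, raises the barrier, counted from the separated molecules, by 5.1 kcal/mol.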